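`O=[C:5]([CH:8]=[N+:4]=[N-:3])[CH2:6]CC(F)(F)F>>[N:3]#[N:4].O=[C:5]=[CH:8][CH2:6]CC(F)(F)F`

`O=[C:5]([CH:8]=[N+:4]=[N-:3])[CH2:6]CC1CCC1>>[N:3]#[N:4].O=[C:5]=[CH:8][CH2:6]CC1CCC1`

The two reactions shown share their class: either one, taken from left to right as drawn, is a Wolff rearrangement.

Both members share one reacting core: the ketone carbon C5 is bonded to the methylene carbon C6 and to the diazo carbon C8, which bears a hydrogen and N4, with N3 at the end of the nitrogen unit. Each left-hand side is a single molecule, with formal charges on N4 and N3. Each right-hand side holds two molecules: dinitrogen, made up of N3 and N4, and a ketene, with C5 doubly bonded to oxygen and to C8, and C8 bonded to C6. The right-hand side has the new bond C6-C8, which the left-hand side lacks; C6-C5 and C8-N4 are gone. Atoms that stay bonded also differ in drawn order: C5-C8 is single on the left-hand side and double on the right-hand side, and N4-N3 is double on the left-hand side and triple on the right-hand side. The one group changed stands at the end of the chain: a trifluoromethyl group in the trifluoromethyl member, a cyclobutyl ring, joined through one ring carbon, in the cyclobutyl member. On each side of either reaction the group stands on the unlabelled methylene bonded to C6, so the group lies one carbon beyond C6, an atom whose bonds change.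

Structures are not part of the comparison: reactants and products are those of B3LYP-D3(BJ)/def2-SVP, and so are the harmonic frequencies; right-hand side less left-hand side, taken between the separate, relaxed molecules of the two sides: that is either member's reaction energy; lower means further towards the negative; at 1.0 kcal/mol or less apart, two reaction energies are too close to call; neither the level nor the medium changes: each number is a reaction energy at B3LYP-D3(BJ)/def2-SVP in the gas phase; free energy is meant at 298.15 K, with each molecule as an ideal gas at 1 atm; where one molecule becomes two, vibration is traded for the free motion of a further molecule, and the entropy so gained puts the reaction energy in free energy below the electronic one.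

For the reaction energy in electronic energy the calculation returns -20.7 kcal/mol for the trifluoromethyl member and -21.4 kcal/mol for the cyclobutyl member; with a difference of 0.7 kcal/mol no lower member is named.

Taken in free energy, the reaction energy is -32.6 kcal/mol in the trifluoromethyl member's case and -33.8 kcal/mol in the cyclobutyl member's, so that the cyclobutyl member lies 1.2 kcal/mol lower.

The cyclobutyl member's reaction energy less the trifluoromethyl member's equals the energy of an exchange on paper, in which the cyclobutyl member's reaction runs forwards and the trifluoromethyl member's backwards.

The step from electronic energy to free energy changes the reaction energy of the trifluoromethyl member by -11.9 kcal/mol and that of the cyclobutyl member by -12.4 kcal/mol; the difference between the two changes by 0.5 kcal/mol, from -0.7 kcal/mol to -1.2 kcal/mol.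

In this class, where 135 pairs of 108 reactions are counted, 0.4 kcal/mol is the median size of a difference's change, 12.5 kcal/mol that of a reaction energy's shift; in eight pairs out of ten the change is 0.7 kcal/mol or less; 63 pairs can be ranked in electronic energy, and in free energy the ranking is unchanged in 48, reversed in none and lost, as too close, in 15; this pair is one of the pairs counted for the class.

Looking ahead to the next pair of this class, take the difference in free energy to be its value in electronic energy: within 0.7 kcal/mol of that value eight times out of ten; in 48 of the 63 ranked pairs the lower member stays the same; one reaction energy alone shifts by 12.5 kcal/mol in the median, at least double the 0.4 kcal/mol of a difference; what is measured is the change of the kind of energy, not the error of the harmonic treatment.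

Carried over unchanged, this pair's difference would be off by 0.5 kcal/mol, within the 0.7 kcal/mol allowed; the call is too close in electronic energy; in free energy the lower reaction energy belongs to the cyclobutyl member.

How often such an estimate holds was counted on some computed cases of the class; for further cases it may hold less often.

On the same geometries the more reliable ωB97M-V/def2-TZVP gives electronic reaction energies of -31.6 kcal/mol for the trifluoromethyl member and -32.3 kcal/mol for the cyclobutyl member.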